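Both reactions pair a diazo compound with the same alkyne, and the group on the diazo carbon is the one thing that differs. The dimethylcarbamoyl member is drawn as `CN(C)C(=O)[CH:6]=[N+:3]=[N-:4].CC[C:5]#[CH:2]>>CC[C:5]1=[CH:2][N:4]=[N:3][C@@H:6]1C(=O)N(C)C`, and the methyl member as `C[CH:6]=[N+:3]=[N-:4].CC[C:5]#[CH:2]>>CC[C:5]1=[CH:2][N:4]=[N:3][C@H:6]1C`. The varied group stands on C6, and C6 also carries one hydrogen in both members. N3 lies between C6 and the terminal N4. In the alkyne, C5 carries an ethyl group and C2 a hydrogen. Two bonds form, C6-C5 and N4-C2, and C6-N3 drops to a single bond while C5-C2 drops from a triple to a double bond. The product ring holds five atoms: C6, N3, N4, C2 and C5. The change therefore sits directly on an atom that acquires a new bond.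

What should such a change do? From the structures alone, a diazo compound facing an unactivated alkyne should react through its highest filled orbital. The forecaster reasoned that a methyl group on C6 would keep that orbital high. The forecaster argued that a dimethylcarbamoyl group would draw density from C6 and lower that orbital. It reasoned that the alkyne would offer no acceptor orbital to exploit the lowered dipole. The forecaster concluded that the methyl member should have the lower barrier, and it guessed at the size of the gap.

What follows is electronic energy at ωB97M-V/def2-TZVP on geometries from B3LYP-D3(BJ)/def2-SVP in the gas phase, with each barrier counted from the separated molecules, wherever nothing else is named. The blind forecast that the methyl member would have the lower barrier holds: the barrier in electronic energy above the separated molecules at ωB97M-V/def2-TZVP//B3LYP-D3(BJ)/def2-SVP in the gas phase for the methyl member, 16.0 kcal/mol, is lower than that for the dimethylcarbamoyl member, 21.1 kcal/mol. On the size of the gap, the blind forecast of 3.0 kcal/mol for the gap by which the methyl member would lie below the other, both barriers taken in electronic energy above the separated molecules at ωB97M-V/def2-TZVP//B3LYP-D3(BJ)/def2-SVP in the gas phase, came out 2.1 kcal/mol too small.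

Across the pair, the barrier in electronic energy above the separated molecules at ωB97M-V/def2-TZVP//B3LYP-D3(BJ)/def2-SVP in the gas phase of the dimethylcarbamoyl member lies 5.1 kcal/mol above that of the methyl member.

Now the transition state of each member. In both, the reacting atoms form a ring of five atoms. The bond orders are of Wiberg's kind, in the IAO basis and the charges are IAO charges, at B3LYP-D3(BJ)/def2-SVP. The group stands on C6. The next bonds to ask about are C6-C5, at that atom, and N4-C2, at the other end of the dipole. The two members are about the same in the share of its change in bond order that C6-C5 has made, the share of its change in bond order that N4-C2 has made, the charge on C5 and the charge on C2, all at the transition state.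

Attention moves to C6 itself, the atom that carries the change. The charge on C6 at the transition state of the methyl member, -0.13 e, is more positive than that at the transition state of the dimethylcarbamoyl member, -0.18 e. N4, at the other end of the dipole, shows -0.10 e on N4 at the transition state of the methyl member, beside -0.08 e on N4 at the transition state of the dimethylcarbamoyl member. As for the place along the path, the transition state is early in both members.

Where does the step end, once the ring has closed? The reaction energy in electronic energy between the separate, relaxed molecules of the two sides at ωB97M-V/def2-TZVP//B3LYP-D3(BJ)/def2-SVP in the gas phase for the dimethylcarbamoyl member, -50.7 kcal/mol, is higher than that for the methyl member, -58.3 kcal/mol.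

How far does the effect hang on the method? The barrier in electronic energy above the separated molecules at B3LYP-D3(BJ)/def2-SVP in the gas phase for the methyl member, 12.9 kcal/mol, is lower than that for the dimethylcarbamoyl member, 16.2 kcal/mol.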